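Two bonds have to be made in `C[N-:9][N+:2]#[C:4]c1ccccc1.C[C:7]#[C:3]C=O>>C[n:9]1[n:2][c:4](-c2ccccc2)[c:3](C=O)[c:7]1C`: C4-C3 and N9-C7, and no bond is drawn as breaking. In the first partner, a chain of three atoms runs N9, N2, C4. N9 carries a methyl group and a formal negative charge, N2 carries a formal positive charge, and C4 carries the phenyl ring. In the second partner, C7 carries a methyl group and C3 the aldehyde group. In the product, both formal charges are gone, and N9, N2, C4, C3 and C7 make up a ring of five atoms.

As drawn, from left to right, this step is a 1,3-dipolar cycloaddition of a nitrile imine to an alkyne.

How high is the climb from the complex to the saddle point? And how far does that figure depend on the kind of energy that is counted and on the level used?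

Here the level is ωB97M-V/def2-TZVP//B3LYP-D3(BJ)/def2-SVP in the gas phase, energies are told in electronic energy and a barrier is measured from the complex of the two partners, save where something else is named. On that footing, the step shows a 9.3 kcal/mol barrier at ωB97M-V/def2-TZVP//B3LYP-D3(BJ)/def2-SVP in the gas phase, in electronic energy, above the complex of the two partners.

What does zero-point energy do to this figure? With it, the climb comes out as a 9.4 kcal/mol barrier at ωB97M-V/def2-TZVP//B3LYP-D3(BJ)/def2-SVP in the gas phase, in electronic energy with zero-point energy, above the complex of the two partners. In parallel, the barrier, counted from the complex of the two partners, moves by 0.1 kcal/mol when electronic energy with zero-point energy takes the place of electronic energy at B3LYP-D3(BJ)/def2-SVP in the gas phase: the two values count as about the same.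

The enthalpy of activation is the heat content of the saddle point minus that of the starting complex, with zero-point and thermal energy included. This kind of energy gives an 8.4 kcal/mol barrier at ωB97M-V/def2-TZVP//B3LYP-D3(BJ)/def2-SVP in the gas phase, in enthalpy, above the complex of the two partners. In parallel, the barrier, counted from the complex of the two partners, moves by 0.9 kcal/mol when enthalpy takes the place of electronic energy at B3LYP-D3(BJ)/def2-SVP in the gas phase: the two values count as about the same.

Where does free energy place the saddle point? The harmonic treatment gives an 11.5 kcal/mol barrier at ωB97M-V/def2-TZVP//B3LYP-D3(BJ)/def2-SVP in the gas phase, in free energy (harmonic, 1 atm), above the complex of the two partners. In parallel, the barrier, counted from the complex of the two partners, rises by 2.2 kcal/mol when free energy (harmonic, 1 atm) takes the place of electronic energy at B3LYP-D3(BJ)/def2-SVP in the gas phase.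

What does the treatment of low modes change? Handled after Grimme, they give a 10.6 kcal/mol barrier at ωB97M-V/def2-TZVP//B3LYP-D3(BJ)/def2-SVP in the gas phase, in free energy (low modes after Grimme, 1 atm), above the complex of the two partners. In parallel, the barrier, counted from the complex of the two partners, rises by 1.3 kcal/mol when free energy (low modes after Grimme, 1 atm) takes the place of electronic energy at B3LYP-D3(BJ)/def2-SVP in the gas phase.

And the standard state? Its change leads to an 11.5 kcal/mol barrier at ωB97M-V/def2-TZVP//B3LYP-D3(BJ)/def2-SVP in the gas phase, in free energy (harmonic, 1 M), above the complex of the two partners. With the low modes after Grimme, the climb comes out as a 10.6 kcal/mol barrier at ωB97M-V/def2-TZVP//B3LYP-D3(BJ)/def2-SVP in the gas phase, in free energy (low modes after Grimme, 1 M), above the complex of the two partners. Beside these stand two shifts: the barrier, counted from the complex of the two partners, rises by 2.2 kcal/mol when free energy (harmonic, 1 M) takes the place of electronic energy at B3LYP-D3(BJ)/def2-SVP in the gas phase. Likewise, the barrier, counted from the complex of the two partners, rises by 1.3 kcal/mol when free energy (low modes after Grimme, 1 M) takes the place of electronic energy at B3LYP-D3(BJ)/def2-SVP in the gas phase.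

What happens when the structures stay and the method changes? Level after level on the same structures (the saddle point and the minima on both sides, from B3LYP-D3(BJ)/def2-SVP), the barrier in electronic energy above the complex of the two partners in the gas phase reads 8.3 kcal/mol at B3LYP-D3(BJ)/def2-SVP, 10.3 kcal/mol at M06-2X/def2-TZVP, 7.3 kcal/mol at PBE0-D3(BJ)/def2-TZVP, 10.3 kcal/mol at ωB97X-D/6-311+G(d,p) and 9.3 kcal/mol at ωB97M-V/def2-TZVP.

Taking the methods one at a time, in electronic energy in the gas phase, the change from B3LYP-D3(BJ)/def2-SVP to M06-2X/def2-TZVP//B3LYP-D3(BJ)/def2-SVP raises the barrier, counted from the complex of the two partners, by 2.0 kcal/mol. Next, in electronic energy in the gas phase, the change from B3LYP-D3(BJ)/def2-SVP to PBE0-D3(BJ)/def2-TZVP//B3LYP-D3(BJ)/def2-SVP moves the barrier, counted from the complex of the two partners, by 1.0 kcal/mol: the two values count as about the same. Finally, in electronic energy in the gas phase, the change from B3LYP-D3(BJ)/def2-SVP to ωB97X-D/6-311+G(d,p)//B3LYP-D3(BJ)/def2-SVP raises the barrier, counted from the complex of the two partners, by 2.0 kcal/mol.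

Where does the step lead?

The path closes with a reaction energy of -106.5 kcal/mol at B3LYP-D3(BJ)/def2-SVP in the gas phase, in electronic energy, between the minima at the two ends of the path.

The step has a reaction energy of -109.7 kcal/mol at ωB97M-V/def2-TZVP//B3LYP-D3(BJ)/def2-SVP in the gas phase, in electronic energy, between the minima at the two ends of the path.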